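`C[c:9]1[n:6][n:2][cH:11][n:7][n:3]1.CC(C)[C:1]#[CH:4]`

Let us start with the two bonds that have to be made, C9-C4 and C11-C1, and draw them for the isopropyl member: `C[c:9]1[n:6][n:2][cH:11][n:7][n:3]1.CC(C)[C:1]#[CH:4]>>CC(C)[C:1]1=[CH:4][C@@:9]2(C)[N:6]=[N:2][C@@H:11]1[N:7]=[N:3]2`. The ring partner is the same in all five members, `C[c:9]1[n:6][n:2][cH:11][n:7][n:3]1`: a ring of six atoms, four of them nitrogen. C9 carries the methyl group and C11 carries a hydrogen. The alkyne brings C1 and C4. C4 carries a hydrogen in every member, and C1 carries the group that varies. Reading the drawing, then, the alkyne carbon with the hydrogen goes to the ring carbon with the methyl group, and the alkyne carbon with the group goes to the ring carbon with the hydrogen. No atom leaves either partner in this step.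

Around those two new bonds the drawing looks quite different on the product side, `CC(C)[C:1]1=[CH:4][C@:9]2(C)[N:3]=[N:7][C@H:11]1[N:2]=[N:6]2`. There N3-N7 and N6-N2 stand as double bonds, and C9-N3, C9-N6, N7-C11 and N2-C11 stand as single bonds. C4-C1, a triple bond in the alkyne, stands as a double bond. C9 and C11 are now bridgeheads, joined by three bridges of two atoms each: C4 and C1, N6 and N2, N3 and N7.

Now, what differs from member to member? Only the group on C1, and C1 is itself one end of a new bond. Three partners attach that group through carbon: the isopropyl member `[CH:4]#[C:1]C(C)C`, the tert-butyl member `[CH:4]#[C:1]C(C)(C)C` and the 3-pyridyl member `[CH:4]#[C:1]c1cccnc1`. In the isopropyl group the attached carbon bears one hydrogen and two methyl groups, and in the tert-butyl group it bears three methyl groups. In the 3-pyridyl group it is a ring carbon, with one ring carbon between it and the ring nitrogen. The other two partners put another element on C1: silicon in the trimethylsilyl member `C#C[Si](C)(C)C`, and boron in the dimethoxyboryl member `C#CB(OC)OC`, where the boron also carries two methoxy groups.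

So we have two questions on the board. How high is the climb to the saddle point in each member, and what else changes along with it?

We need an energy scale at this point. The level is ωB97M-V/def2-TZVP//B3LYP-D3(BJ)/def2-SVP in the gas phase, the energies are given in electronic energy and a barrier is counted from the separated molecules, unless something else is named. Among the partners with carbon on C1, the barrier in electronic energy above the separated molecules at ωB97M-V/def2-TZVP//B3LYP-D3(BJ)/def2-SVP in the gas phase for the 3-pyridyl member, 18.2 kcal/mol, is higher than that for the isopropyl member, 16.6 kcal/mol. Setting silicon beside the carbon of the tert-butyl group, the barrier in electronic energy above the separated molecules at ωB97M-V/def2-TZVP//B3LYP-D3(BJ)/def2-SVP in the gas phase for the trimethylsilyl member, 15.6 kcal/mol, is lower than that for the tert-butyl member, 17.5 kcal/mol. With boron on C1 the calculation has a 15.7 kcal/mol barrier in electronic energy above the separated molecules at ωB97M-V/def2-TZVP//B3LYP-D3(BJ)/def2-SVP in the gas phase for the dimethoxyboryl member. Across all five we are looking at a range of 2.6 kcal/mol between the lowest and the highest value of the barrier in electronic energy above the separated molecules at ωB97M-V/def2-TZVP//B3LYP-D3(BJ)/def2-SVP in the gas phase in the series.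

We take the other quantities one at a time, beginning with the reaction energy. All five partners end in the same bridged skeleton. In rising order of the reaction energy in electronic energy between the separate, relaxed molecules of the two sides at ωB97M-V/def2-TZVP//B3LYP-D3(BJ)/def2-SVP in the gas phase: the tert-butyl member, -40.3 kcal/mol, and the isopropyl member, -40.0 kcal/mol, and the 3-pyridyl member, -39.3 kcal/mol, about the same; the dimethoxyboryl member, -36.0 kcal/mol; the trimethylsilyl member, -34.4 kcal/mol. Does the reaction energy go along with the barrier here? Among the five members, in every pair that differs in both, the lower barrier in electronic energy above the separated molecules at ωB97M-V/def2-TZVP//B3LYP-D3(BJ)/def2-SVP in the gas phase goes with the higher reaction energy between the separate, relaxed molecules of the two sides; in one further pair the barrier differs though the reaction energy does not.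

Now the saddle point itself. Bond orders enter from here on, and the bond orders are of Wiberg's kind, in the IAO basis, at B3LYP-D3(BJ)/def2-SVP. Where on the path does the saddle point stand? The transition state is early in all five members. How far has each new bond come? At the transition state of the tert-butyl member, C9-C4 and C11-C1 are about equally far along, and at the transition state of the trimethylsilyl member, C9-C4 and C11-C1 are about equally far along. The isopropyl partner gives the same kind of answer: C9-C4 and C11-C1 are about equally far along at the transition state of the isopropyl member. For the partner with the pyridine ring, C9-C4 has made 36% of its change in bond order at the transition state of the 3-pyridyl member, and C11-C1 has made 27% of its change in bond order. For the partner with boron, C9-C4 has made 36% of its change in bond order at the transition state of the dimethoxyboryl member, and C11-C1 has made 29% of its change in bond order.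

We turn from bond orders to distances, one new bond at a time. In rising order of the length of C9-C4 at the transition state: the 3-pyridyl member, 2.08 Å, and the dimethoxyboryl member, 2.08 Å, about the same; the trimethylsilyl member, 2.14 Å, and the isopropyl member, 2.15 Å, and the tert-butyl member, 2.16 Å, about the same. For the other new bond, the optimised structures have C11-C1 measuring 2.21 Å at the transition state of the isopropyl member, C11-C1 measuring 2.21 Å at the transition state of the trimethylsilyl member and C11-C1 measuring 2.23 Å at the transition state of the dimethoxyboryl member. The remaining two partners have C11-C1 measuring 2.25 Å at the transition state of the tert-butyl member and C11-C1 measuring 2.27 Å at the transition state of the 3-pyridyl member. Does the C11-C1 distance at the transition state go along with the barrier? Among the five members, in every pair that differs in both, the lower barrier in electronic energy above the separated molecules at ωB97M-V/def2-TZVP//B3LYP-D3(BJ)/def2-SVP in the gas phase goes with the shorter C11-C1 distance at the transition state; in one further pair the barrier differs though that distance does not.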